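Let me lay out the fork. Two starting structures, `CC(C)C1=C[C@@H](C)OC(=O)C1` and `CC(C)C1=C[C@H](C)OC(=O)C1`, differ in one mark only: the stereo mark at the ring carbon that bears the methyl group. Everything else is drawn alike. The fork does not lie in that mark: the two structures are mirror images, and either enantiomer can take either path. I number the atoms on one of them: `CC(C)[C:8]1=[CH:5][C@@H:4](C)[O:6][C:3](=O)[CH2:9]1`. The ring runs C8, C5, C4, O6, C3, C9 and closes back to C8, six atoms. C8 bears the isopropyl group and has its double bond to C5. C4 bears the methyl group and the ring oxygen O6. C3 is the carbonyl carbon, set between O6 and the methylene carbon C9.

Now the bonds. The list is the same on both paths, and I write it out once: `CC(C)[C:8]1=[CH:5][C@@H:4](C)[O:6][C:3](=O)[CH2:9]1>>CC(C)[C:8](/[CH:5]=[CH:4]\C)=[CH2:9].O=[C:3]=[O:6]`. C9-C3 breaks. C4-O6 breaks. O6-C3 rises to a double bond. C9-C8 rises to a double bond. C5-C4 rises to a double bond. C8-C5 drops to a single bond. All six ring bonds are on my list: two break and four change order, in the same step. No hydrogen moves. C3 leaves with both its oxygens as carbon dioxide, `O=C=O`. Four carbons, C9, C8, C5 and C4, remain as a chain with double, single, double bonds. C9 becomes the methylene end of the diene, and C8 keeps the isopropyl group.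

The bonds give no fork, then. The name does. On one path the new double bond comes out Z, in the diene `C=C(/C=C\C)C(C)C`. On the other it comes out E, in the diene `C=C(/C=C/C)C(C)C`. I call these the Z-alkene path and the E-alkene path.

Three things are open. How far has each breaking bond come at each transition state? How high is each barrier? What reaction energy goes with each path?

I start with the Z-alkene path. Two bonds give way at one saddle point, C9-C3 and C4-O6. Which has come further? I need a measure of progress. Bond orders are Wiberg bond orders in the IAO basis, at B3LYP-D3(BJ)/def2-SVP. In the calculation, at the Z-alkene transition state, C9-C3 is less advanced than C4-O6.

Now the E-alkene path, with the same pair of bonds and the same question. Here too the calculation has an answer: at the E-alkene transition state, C9-C3 is less advanced than C4-O6.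

Where does the saddle point stand between reactant and products? For the pair, the transition state is central in both paths.

Next come the heights. The level is ωB97M-V/def2-TZVP//B3LYP-D3(BJ)/def2-SVP in the gas phase and the energies are given in electronic energy, unless something else is named; a barrier is counted from the reactant at its lowest located minimum. I set the two paths side by side. In the calculation, from the Z-alkene path to the E-alkene path the barrier in electronic energy above the reactant at its lowest located minimum at ωB97M-V/def2-TZVP//B3LYP-D3(BJ)/def2-SVP in the gas phase goes down by 8.5 kcal/mol, from 47.2 kcal/mol to 38.7 kcal/mol.

That gives me the gap, and I place the verdict of the computed pair beside it: the E-alkene path is favoured over the Z-alkene path, of the paths computed.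

What sets the two transition states apart? I look at the breaking bonds once more. The two paths are about the same in the C9-C3 distance, the C4-O6 distance, the mean share of their change in bond order that the two breaking bonds have made and the synchronicity, all at the transition state.

Then the products, each diene with its carbon dioxide. The Z-alkene path has a reaction energy on the Z-alkene path of 7.1 kcal/mol in electronic energy between the separate, relaxed molecules of the two sides at ωB97M-V/def2-TZVP//B3LYP-D3(BJ)/def2-SVP in the gas phase. The E-alkene path has a reaction energy on the E-alkene path of 4.7 kcal/mol in electronic energy between the separate, relaxed molecules of the two sides at ωB97M-V/def2-TZVP//B3LYP-D3(BJ)/def2-SVP in the gas phase. I set this pair side by side too: the reaction energy in electronic energy between the separate, relaxed molecules of the two sides at ωB97M-V/def2-TZVP//B3LYP-D3(BJ)/def2-SVP in the gas phase on the Z-alkene path, 7.1 kcal/mol, is higher than that on the E-alkene path, 4.7 kcal/mol.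

The geometries come with barriers of their own. I put that pair down as well: the barrier in electronic energy above the reactant at its lowest located minimum at B3LYP-D3(BJ)/def2-SVP in the gas phase on the Z-alkene path, 40.9 kcal/mol, is higher than that on the E-alkene path, 33.1 kcal/mol.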